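A forecaster judging this step saw the structures, the two bonds that change, the level and the medium, and saw no number from the calculation. The reaction as drawn is `C([CH2:9][Br:3])CC[N:4](C[C@H](Cn1c2c(c(/C=C3\C(C)=NN(c4ccccc4)C3=O)c1)cccc2)O)Cc1ccccc1>>c1(ccccc1)C[N+:4]1([CH2:9]CCC1)C[C@@H](O)Cn1cc(c2c1cccc2)/C=C1/C(=O)N(N=C1C)c1ccccc1.[Br-:3]`. The drawing shows a ring closure in which an amine drives out bromide from its own chain. In the reactant N4 bears a benzyl group, a methylene group joined to the carbon with the hydroxyl group, and a four-carbon chain whose terminal carbon C9 carries Br3. N4-C9 forms and C9-Br3 breaks. The product side shows a cationic ring of five atoms that contains the nitrogen, and a separate bromide ion.

The forecaster reasoned that the lone pair of N4 would attack C9 from behind the carbon-bromine bond. The forecaster argued that a neutral molecule would become an ion pair, and that this should be costly in the gas phase. A tertiary amine, a primary carbon at C9 and a good leaving group should lower the barrier. The closure of a five-membered ring was thought to carry little penalty. The tether should bend the attack angle somewhat, at a small cost in energy. The hydroxyl group and the aromatic rings might stabilise the growing charge, but the forecaster judged that the reactant could enjoy part of that benefit. The forecaster concluded that the intramolecular geometry and this internal stabilisation would moderate the barrier. The forecaster reasoned that the gas phase would place the transition state late, with much of the charge separated. C9-Br3 was expected to be clearly stretched at the transition state. N4-C9 should be substantially formed there, though longer than in the product.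

The source of energies and structures is OrbMol v2, a neural network potential. Numbers mean gas-phase electronic energy, measured from the starting minimum. For the ring closure the computation finds a barrier of 24.9 kcal/mol. The blind guess of 22.0 kcal/mol for the barrier turned out 2.9 kcal/mol too low. The same ring closure has a reaction energy of -11.2 kcal/mol from one end of the path to the other, where the products stay together as an ion pair. The path started from one initial conformer.

The bonds come next. GFN2-xTB yielded the bond orders, of Wiberg's kind. The optimised structure carries a bond order of 0.32 for N4-C9 at the saddle point beside a bond order of 0.57 for C9-Br3. By these bond orders the transition state lies earlier than the forecaster expected. The new ring bond appears with N4-C9 of length 1.51 Å at the path's product end. Next comes N4-C9 measuring 2.03 Å in the transition state. The guess of 2.05 Å for N4-C9 turned out 0.02 Å too long. The bond to bromine appears with C9-Br3 of length 1.95 Å at the reactant end. Beside it stands C9-Br3 measuring 2.46 Å in the transition state. The guess of 2.55 Å for C9-Br3 came out 0.09 Å too long. The potential approximates ωB97M-V in def2-TZVPD.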